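On the left stands `CC(=O)[C:8]#[N+:2][S-:7]`. An acetyl group sits on C8, and C8 is joined by a triple bond to N2, which bears a formal positive charge. At the end of the chain is S7, bonded to N2 alone and bearing a formal negative charge. On the right stands `C1C[C:3](=[O:6])C1`. This ketone has a four-membered ring of carbons. Its carbonyl carbon C3 carries O6 by a double bond and has two ring methylene groups as neighbours, and it bears no hydrogen. The acetyl group is drawn alike on both sides of the reaction.

The drawn product is `CC(=O)[C:8]1=[N:2][S:7][C:3]2(CCC2)[O:6]1`. Its new ring has five members, and it shares one carbon with the four-membered ring. Reading round the new ring gives C8, N2, S7, C3 and O6 in turn. Two bonds form, C8-O6 and S7-C3. C8-N2, triple on the left, is drawn double on the right, and O6-C3 drops to a single bond. N2 and S7 stay bonded to each other, and the formal charges of the left side are gone on the right. C3 then carries four single bonds: to S7, to O6 and to its two ring neighbours. C8 carries the acetyl group, N2 by a double bond and O6 by a single bond.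

As drawn, from left to right, this step is a 1,3-dipolar cycloaddition of a nitrile sulfide to a carbonyl group.

Energies are given in electronic energy at B3LYP-D3(BJ)/def2-SVP in the gas phase, unless something else is named, and a barrier is counted from the complex of the two partners. Bond orders are Wiberg bond orders in the IAO basis. The path runs in one stage.

Where on the path does the transition state lie? The transition state lies at 46% of the stretch of the path in which the bonds change. The pairs to look at there are C8 with O6 and S7 with C3: 46% into the stretch of the path in which the bonds change, the electronic energy at B3LYP-D3(BJ)/def2-SVP in the gas phase stands at 14.7 kcal/mol above the complex of the two partners; C8-O6 is 1.91 Å long (bond order 0.35), S7-C3 is 2.58 Å long (0.35).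

How high is the climb to it? The climb comes out as a barrier in electronic energy above the complex of the two partners at B3LYP-D3(BJ)/def2-SVP in the gas phase that comes to 14.7 kcal/mol. Beside it stands a barrier in electronic energy above the complex of the two partners at ωB97M-V/def2-TZVP//B3LYP-D3(BJ)/def2-SVP in the gas phase that comes to 15.5 kcal/mol.

How far has the change in bond order gone at the transition state? The two forming bonds have made 35% of their change in bond order at the transition state, on average: by that measure (under 40% early, over 60% late) it is early; where it lies on the way, in per cent of the stretch, is another measure.

Turn again to C8-O6 and S7-C3: 100% into the stretch of the path in which the bonds change, the electronic energy at B3LYP-D3(BJ)/def2-SVP in the gas phase stands at 15.1 kcal/mol below the complex of the two partners; C8-O6 is 1.39 Å long (bond order 1.00), S7-C3 is 2.03 Å long (0.86). At 100% of that stretch the path is not yet at its end: the energy there lies 4.1 kcal/mol above the minimum at the product end of the path. The calculation gives a reaction energy in electronic energy between the minima at the two ends of the path at B3LYP-D3(BJ)/def2-SVP in the gas phase that comes to -19.2 kcal/mol. This step's reaction energy is better taken from ωB97M-V/def2-TZVP, which on the same geometries gives -29.1 kcal/mol.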